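How high is the barrier to spinning this pyrrole about its bond to the pyrazole? Begin with the drawing. `CCC(C)(C)NC(=O)c1[c:3]([CH3:8])[c:12](-[n:6]2[c:5]([CH3:9])cc[c:10]2[CH3:2])[n:1](-[c:11]2c(Cl)cc(Cl)c[cH:4]2)[n:7]1` Take the pyrazole first: its carbon C12 carries the pyrrole through the ring nitrogen N6, and the bond N6-C12 is the moving part. Its neighbour N1 holds a dichlorophenyl ring through C11, and the far ring carbon holds an amide whose nitrogen carries a dimethylpropyl group. The motion is a rotation about the bond between two aromatic rings, by way of the flat form. Next to the axis, C5 bears a methyl group, C10 bears a methyl group, C3 bears a methyl group and N1 bears an aryl ring. On those methyl groups, the labels C2, C8 and C9 mark the carbons, attached to C10, C3 and C5 in turn, and H2, H8 and H9 each name one hydrogen on the carbon of the same number. Geometries and energies were computed with OrbMol v2, a neural network potential.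

The forecaster saw a substituent on every position flanking the axis and treated the molecule as a heavily ortho-substituted biaryl. It placed the starting rings close to perpendicular, where the pyrrole methyls stayed clear of their neighbours and little conjugation was lost, and it allowed a small departure from that angle because the dichlorophenyl ring sat unsymmetrically against the pyrrole face. In the flat form, it pictured the C10 methyl pushing straight against the C3 methyl while the C5 methyl ran into the aryl ring on N1, especially C11 and its chlorine-bearing side, with both clashes arriving at once. The aryl ring, it thought, could turn and bend away but could not escape. Against this it weighed the outward splay of substituents on rings of this size, the opening of the angle at C12 and the out-of-plane bending of the methyls, all of which eased the contacts. It concluded that the barrier was substantial without being extreme and that the axis stayed locked.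

Now for the calculation, beginning with the path. Going through the plane brings C10 past C3 and C5 past N1. The angle between the two ring planes goes from about 75° in the first minimum to 7° at the transition state and to about 70° in the second minimum. On the twist at the start the forecaster said 83°, which is about 8° too wide. Next come the contacts, read atom by atom. At the transition state, where C10 meets C3, H2···H8 is down to 2.01 Å, and where C5 passes N1, the nearest approach is H9···C11 at 2.48 Å. The group joined through N1-C11 turns as well. Then look at the axis and the angle beside it. N6-C12 reads 1.41 Å at the transition state, against 1.40 Å in the first minimum and 1.40 Å in the second minimum. At the transition state the angle N6-C12-N1 comes to 121°; it is 122° in the first minimum and 123° in the second minimum. The torsion C10-N6-C12-N1 measures -177° at the transition state. Now return to your question. Barriers are measured from the starting form and given as gas-phase electronic energy. Your answer is a barrier of 35.7 kcal/mol. Only one starting conformer was followed. The forecast of 25.0 kcal/mol for the barrier was 10.7 kcal/mol too low. Counted from the start, the final form is 1.1 kcal/mol higher. The path ends with a return barrier of 34.6 kcal/mol. The potential was fitted to reproduce ωB97M-V/def2-TZVPD. A last note concerns the sense of the turn. One ring is symmetric about the axis in the drawing, so a turn in the opposite sense brings equivalent atoms together; it was not computed.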